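Which groups sit on the reacting atoms of this step, `c1cncc([C:1]#[C:4][CH2:3][B:2]2OCCO2)c1.[CH2:9]=[O:5]>>c1cncc([C:1](=[C:4]=[CH2:3])[CH2:9][O:5][B:2]2OCCO2)c1`? As drawn, from left to right, this step is a propargylboration of an aldehyde, in which the far end of the triple bond takes the carbonyl carbon over a ring of six.

What does the left side hold? One molecule, `[C:4](#[C:1]c1cccnc1)[CH2:3][B:2]1OCCO1`, has a triple bond between C1 and C4. C1 carries a pyridine ring, attached at the position beta to the ring nitrogen. C4 carries the methylene carbon C3, and C3 carries the boron atom B2. B2 stands in a five-membered ring with two oxygen atoms and an ethylene bridge, which makes this end of the molecule a cyclic boronic ester. The other molecule, `[CH2:9]=[O:5]`, is formaldehyde: C9 bears two hydrogens and a double bond to O5, and O5 bears nothing else.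

What does the right side hold? It is one molecule, `[CH2:3]=[C:4]=[C:1]([CH2:9][O:5][B:2]1OCCO1)c1cccnc1`, which contains every atom of both partners. C1, C4 and C3 make up an allene, with C3 as its terminal methylene.

Which bonds are new? C1-C9 forms, and C1 now bears the pyridine ring and the methylene carbon C9. B2-O5 forms, and B2 now bears three oxygen atoms, in a cyclic borate ester.

Which bonds are gone or changed? C3-B2 breaks, as B2 passes from C3 to O5. O5-C9 drops to a single bond. C4-C3 rises to a double bond. C1-C4, a triple bond on the left, is a double bond on the right.

By reaction energy is meant the difference between the separate, relaxed molecules of the two sides; one set of geometries, optimised at B3LYP-D3(BJ)/def2-SVP, serves both levels; the comparison is of electronic energies in the gas phase.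

The reaction energy of this step is -48.5 kcal/mol at B3LYP-D3(BJ)/def2-SVP, -45.3 kcal/mol at ωB97M-V/def2-TZVP, a shift of +3.2 kcal/mol.

Over 48 counted steps of this class, the median shift is +3.6 kcal/mol and eight of ten fall between +2.8 kcal/mol and +4.7 kcal/mol; this step, one of those counted, lies inside that span.

On a further step of the class, the reaction energy at ωB97M-V/def2-TZVP is estimated as the one at B3LYP-D3(BJ)/def2-SVP plus 3.6 kcal/mol; 1.1 kcal/mol is the margin (how far that span reaches from its median); what the margin covers is the shift's spread among the counted steps, not the error of either level.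

On this step: -48.5 kcal/mol plus 3.6 kcal/mol gives -44.9 kcal/mol, against -45.3 kcal/mol at ωB97M-V/def2-TZVP; the two values lie 0.4 kcal/mol apart, inside the margin; if the 3.6 kcal/mol is left out, the gap comes to 3.2 kcal/mol.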